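Which bonds have to be made and broken in `CC[S:7]([CH2:9][CH3:2])=[N:5]C(=O)c1c(F)c(F)c(F)c(F)c1F>>[CH2:2]=[CH2:9].CC[S:7][NH:5]C(=O)c1c(F)c(F)c(F)c(F)c1F`, and how high is the barrier?

H2-N5 has to form, while H2-C2 and C9-S7 have to break. The step drawn here, read from left to right, is a syn elimination of a sulfilimine over five centres, the nitrogen taking the beta hydrogen, giving an alkene and a sulfenamide.

Start with the reactant. Its centre is S7, a sulfur atom that bears two ethyl groups and is joined to N5 by a double bond as drawn. One ethyl group is the reacting one: C9 is its methylene carbon, attached to S7, and C2 is its methyl carbon, which carries H2 and two further hydrogens. The other ethyl group has no labels on its carbons. Beyond S7, N5 carries an acyl group: a carbonyl carbon attached to N5 and, on its other side, to a benzene ring. The five remaining carbons of that ring each bear a fluorine atom. In the reactant, neither N5 nor S7 bears a hydrogen. Traced along the drawn bonds, the chain of reacting atoms runs from N5 through S7, C9 and C2 to H2, five atoms in all.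

The products are two molecules. One is the alkene, in which C2-C9 rises to a double bond and each of the two carbons is a methylene end. The other is the sulfenamide: N5 now bears the former H2 and the acyl group, and the sulfur, now bearing one ethyl group, is joined to the nitrogen by a single bond.

In this class one molecule passes through the saddle point; its barriers here are measured from the reactant at its lowest located minimum, at B3LYP-D3(BJ)/def2-SVP, on that level's own geometries and harmonic frequencies, the gas ideal at 1 atm, 298.15 K. To the electronic barrier are added the changes in zero-point energy and thermal enthalpy and the entropy term, which is minus the temperature times the change in entropy. This step's barrier: 26.3 kcal/mol in electronic energy, 23.2 kcal/mol in free energy; the correction is -3.1 kcal/mol. The class is counted over 95 steps: their median correction is -3.6 kcal/mol, and four in five of them fall between -4.2 kcal/mol and -3.1 kcal/mol; the step told here lies at the upper end of that range. The class's lesson for a further step: electronic barrier less 3.6 kcal/mol for the barrier in free energy; a margin of 0.6 kcal/mol covered at least four in five counted steps. On this step the rule predicts 22.7 kcal/mol, the calculation finds 23.2 kcal/mol, 0.5 kcal/mol away, inside the margin. This step's electronic barrier is better taken from ωB97M-V/def2-TZVP, which on the same geometries gives 37.2 kcal/mol.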